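Start with what sits on the reacting atoms. In the diazo ketone `CC(=O)[CH:2]=[N+:5]=[N-:1]` the carbon C2 carries one hydrogen and an acetyl group, and it is joined to N5, which is joined in turn to the terminal nitrogen N1. As drawn, N5 bears the positive formal charge and N1 the negative one. In the alkene `CS[C:6](C)=[CH2:8]` the carbon C6 carries a methyl group and a methylthio group, while C8 is a plain methylene end.

The product `CS[C@:6]1(C)[N:1]=[N:5][C@@H:2](C(C)=O)[CH2:8]1` is a ring of five atoms. C2-C8 forms, and N1-C6 forms. The double bond C8-C6 drops to a single bond, and C2-N5 drops to a single bond as well. The sulfur-bearing carbon thus ends up attached to nitrogen, and the methylene end is attached to the carbon next to the ketone. At the saddle point the reacting atoms form a ring of five, with the ketone's carbonyl group s-cis to the C2-N5 bond.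

How high is the climb to that saddle point? And from where is it counted? A convention comes ahead of any energy: barriers are counted from the separated molecules; unless something else is named they are given in electronic energy, in the gas phase, at ωB97M-V/def2-TZVP//B3LYP-D3(BJ)/def2-SVP.

On that footing the calculation finds a 20.8 kcal/mol barrier in electronic energy above the separated molecules at ωB97M-V/def2-TZVP//B3LYP-D3(BJ)/def2-SVP in the gas phase.

What does the same saddle point cost when the count starts from the two molecules already met? For that count the optimised structures give a 25.7 kcal/mol barrier in electronic energy above the complex of the two partners at ωB97M-V/def2-TZVP//B3LYP-D3(BJ)/def2-SVP in the gas phase.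

How far apart do the two zeros lie at the level of the geometries themselves? There, counted from the complex of the two partners the barrier in electronic energy at B3LYP-D3(BJ)/def2-SVP in the gas phase is 7.2 kcal/mol higher than counted from the separated molecules. The depth of the complex is no sharp number here: in a double-zeta basis close partners borrow each other's basis functions, and that lowers both the complex and the transition state by a few kcal/mol against the separated molecules.

Next question: what do other levels make of the same structures? Side by side, with the saddle point and the minima on both sides kept as optimised at B3LYP-D3(BJ)/def2-SVP, the barrier in electronic energy above the separated molecules in the gas phase comes to 15.8 kcal/mol at B3LYP-D3(BJ)/def2-SVP, 19.8 kcal/mol at ωB97X-D/def2-SVP, 23.4 kcal/mol at ωB97X-D/def2-TZVP and 20.8 kcal/mol at ωB97M-V/def2-TZVP.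

Against the geometry's own level, set against B3LYP-D3(BJ)/def2-SVP, ωB97X-D/def2-SVP//B3LYP-D3(BJ)/def2-SVP raises the barrier, counted from the separated molecules, by 3.9 kcal/mol, both in electronic energy in the gas phase. With the other basis, set against B3LYP-D3(BJ)/def2-SVP, ωB97X-D/def2-TZVP//B3LYP-D3(BJ)/def2-SVP raises the barrier, counted from the separated molecules, by 7.6 kcal/mol, both in electronic energy in the gas phase.

What does a surrounding medium do to the number? For toluene, going from the gas phase to a conductor-like polarizable continuum model of toluene at B3LYP-D3(BJ)/def2-SVP, in electronic energy, moves the barrier, counted from the separated molecules, by 0.8 kcal/mol, which counts as about the same. By the other toluene model, going from the gas phase to the SMD (solvation model based on density) continuum model of toluene at B3LYP-D3(BJ)/def2-SVP, in electronic energy, moves the barrier, counted from the separated molecules, by 0.1 kcal/mol, which counts as about the same. For acetonitrile, going from the gas phase to a conductor-like polarizable continuum model of acetonitrile at B3LYP-D3(BJ)/def2-SVP, in electronic energy, raises the barrier, counted from the separated molecules, by 1.5 kcal/mol. Finally, going from the gas phase to the SMD (solvation model based on density) continuum model of acetonitrile at B3LYP-D3(BJ)/def2-SVP, in electronic energy, moves the barrier, counted from the separated molecules, by 0.2 kcal/mol, which counts as about the same.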